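In the methoxy member, `CO[c:9]1[cH:6][cH:7]c(=O)o[cH:5]1.CS[C:1]#[C:4]C>>CO[C:9]1=[CH:6][C@H:7]2C(=O)O[C@@H:5]1[C:4](C)=[C:1]2SC`, a methoxy group sits on C9 of the lactone ring. C9 is bonded to C5, and C5 is one of the two ring carbons that gain a bond. The trifluoromethyl member starts from `O=c1[cH:7][cH:6][c:9](C(F)(F)F)[cH:5]o1`, with a trifluoromethyl group on the same atom and everything else unchanged. The alkyne `C[C:4]#[C:1]SC` is common to both: C1 bears the methylthio group and C4 the methyl group. C7-C1 and C5-C4 form, and the lactone group then bridges C5 and C7. As drawn, C9-C5 and C7-C6 drop to single bonds, C6-C9 rises to a double bond, and the triple bond C1-C4 becomes a double bond. The varied group therefore stands next to a reacting atom and on no forming bond.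

The forecaster reasoned that the lone pairs of sulfur would polarize the alkyne and make C4 its nucleophilic end. It reasoned that the lactone ring would serve as an electron-poor diene and that the barrier would fall as the ring became a better acceptor. A methoxy group on C9 was thought to push electron density onto C5 and to raise the acceptor orbital of the ring. The forecaster judged this a mismatch with the nucleophilic C4. A trifluoromethyl group should do the opposite and leave C5 electron deficient for a matched pairing with C4. The forecaster concluded that the trifluoromethyl member would have the lower barrier and guessed the size of the gap.

What follows is electronic energy at ωB97M-V/def2-TZVP on geometries from B3LYP-D3(BJ)/def2-SVP in the gas phase wherever nothing else is named, with each barrier counted from the separated molecules. On the direction, the blind forecast that the trifluoromethyl member would have the lower barrier holds: the barrier in electronic energy above the separated molecules at ωB97M-V/def2-TZVP//B3LYP-D3(BJ)/def2-SVP in the gas phase for the trifluoromethyl member, 21.2 kcal/mol, is lower than that for the methoxy member, 23.1 kcal/mol. The blind forecast of 3.5 kcal/mol for the gap by which the trifluoromethyl member would lie below the other, both barriers taken in electronic energy above the separated molecules at ωB97M-V/def2-TZVP//B3LYP-D3(BJ)/def2-SVP in the gas phase, came out 1.6 kcal/mol too large, which counts as a hit. With the group on C9 exchanged, the barrier in electronic energy above the separated molecules at ωB97M-V/def2-TZVP//B3LYP-D3(BJ)/def2-SVP in the gas phase of the methoxy member lies 1.9 kcal/mol above that of the trifluoromethyl member. Beside this stands a second pair of barriers: the barrier in electronic energy above the separated molecules at B3LYP-D3(BJ)/def2-SVP in the gas phase for the methoxy member, 17.3 kcal/mol, is higher than that for the trifluoromethyl member, 12.5 kcal/mol.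

Next come the two transition states, bond by bond. Bond orders are Wiberg bond orders in the IAO basis, at B3LYP-D3(BJ)/def2-SVP. The transition state is early in both members. The group stands on C9, the neighbour of C5. The bond to ask about next is C5-C4. The share of its change in bond order that C5-C4 has made at the transition state of the methoxy member, 39%, is smaller than that at the transition state of the trifluoromethyl member, 60%. Turning to the other new bond, the share of its change in bond order that C7-C1 has made at the transition state of the trifluoromethyl member, 9%, is smaller than that at the transition state of the methoxy member, 23%. Within each member, at the transition state of the trifluoromethyl member, C5-C4 is further along than C7-C1, and at the transition state of the methoxy member, C7-C1 is less advanced than C5-C4. Averaged over both new bonds, the mean share of their change in bond order that the two forming bonds have made at the transition state of the trifluoromethyl member, 35%, and that at the transition state of the methoxy member, 31%, are about the same. For how evenly the two bonds change, the synchronicity at the transition state of the trifluoromethyl member, 0.26, is smaller than that at the transition state of the methoxy member, 0.74. At the end of the step, the reaction energy in electronic energy between the separate, relaxed molecules of the two sides at ωB97M-V/def2-TZVP//B3LYP-D3(BJ)/def2-SVP in the gas phase for the trifluoromethyl member, -40.6 kcal/mol, is higher than that for the methoxy member, -45.1 kcal/mol.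

Which quantity at the transition state goes with the barrier in this pair?

In this pair the lower barrier in electronic energy above the separated molecules at ωB97M-V/def2-TZVP//B3LYP-D3(BJ)/def2-SVP in the gas phase goes with the larger share of its change in bond order that C5-C4 has made at the transition state.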